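`COC(=O)O[C@@H]1C[C@H:8]2[CH:5]=[N:3][C@@H:7]1[N:6]=[N:2]2`

Start with the drawing. C7 and C8 are bridgeheads. C7 carries N3 and N6, and its carbon neighbour bears the methyl carbonate group. C8 carries N2 and C5, and its carbon neighbour is a plain methylene. N2 and N6 are doubly bonded and bridge C7 and C8; C5 and N3 are doubly bonded and form a second bridge. The carbonate carbon and the methylene are joined to each other, so they form a third bridge.

The step as drawn: `COC(=O)O[C@@H]1C[C@H:8]2[CH:5]=[N:3][C@@H:7]1[N:6]=[N:2]2>>COC(=O)O[C@@H]1C[CH:8]=[CH:5][N:3]=[CH:7]1.[N:2]#[N:6]`.

The step drawn here, read from left to right, is a retro-Diels-Alder loss of dinitrogen from the bridged adduct of an azine and an alkene or allene.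

Reading the two sides against each other: C8-N2 and N6-C7 break, and N2 and N6 leave as dinitrogen. C8-C5 rises to a double bond, C7-N3 rises to a double bond, and N3-C5 drops to a single bond. The carbonate carbon and the methylene stay saturated in the new six-membered ring.

What would one say from the structures alone? The forecaster reasoned that trading a weak azo unit for the triple bond of dinitrogen would drive the step hard. The conjugation gained in the ring should add to that drive. The forecaster expected the two saturated ring carbons to temper the release. For the climb, the forecaster reasoned that developing conjugation should ease it, and that two sigma bonds breaking in concert should still cost energy.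

Worth keeping straight for later: one saddle point, several barriers. First the footing for all of them. The level is ωB97M-V/def2-TZVP//B3LYP-D3(BJ)/def2-SVP in the gas phase, the energies are given in electronic energy and a barrier is counted from the reactant at its lowest located minimum, unless something else is named.

The saddle point has a barrier that comes to 10.6 kcal/mol above the reactant at its lowest located minimum, in electronic energy at ωB97M-V/def2-TZVP//B3LYP-D3(BJ)/def2-SVP in the gas phase. The blind forecast of 30.0 kcal/mol for the barrier in electronic energy above the reactant at its lowest located minimum at ωB97M-V/def2-TZVP//B3LYP-D3(BJ)/def2-SVP in the gas phase was 19.4 kcal/mol too high.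

Now through the kinds of energy, one at a time. Zero-point energy comes first, with a barrier that comes to 8.6 kcal/mol above the reactant at its lowest located minimum, in electronic energy with zero-point energy at ωB97M-V/def2-TZVP//B3LYP-D3(BJ)/def2-SVP in the gas phase. Enthalpy comes next, with a barrier that comes to 8.9 kcal/mol above the reactant at its lowest located minimum, in enthalpy at ωB97M-V/def2-TZVP//B3LYP-D3(BJ)/def2-SVP in the gas phase.

The free energy of activation is the free-energy gap between the transition state and the reactant, the quantity that enters a rate constant. The harmonic treatment gives a barrier that comes to 8.4 kcal/mol above the reactant at its lowest located minimum, in free energy (harmonic, 1 atm) at ωB97M-V/def2-TZVP//B3LYP-D3(BJ)/def2-SVP in the gas phase. Handling the low modes after Grimme gives a barrier that comes to 8.4 kcal/mol above the reactant at its lowest located minimum, in free energy (low modes after Grimme, 1 atm) at ωB97M-V/def2-TZVP//B3LYP-D3(BJ)/def2-SVP in the gas phase. The standard state is the last switch, and the harmonic treatment there gives a barrier that comes to 8.4 kcal/mol above the reactant at its lowest located minimum, in free energy (harmonic, 1 M) at ωB97M-V/def2-TZVP//B3LYP-D3(BJ)/def2-SVP in the gas phase. The Grimme treatment there gives a barrier that comes to 8.4 kcal/mol above the reactant at its lowest located minimum, in free energy (low modes after Grimme, 1 M) at ωB97M-V/def2-TZVP//B3LYP-D3(BJ)/def2-SVP in the gas phase.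

And the starting point of the count? The minimum at the reactant end of the path is a zero of its own. Counted from there, the calculation arrives at a barrier that comes to 10.6 kcal/mol above the minimum at the reactant end of the path, in electronic energy at ωB97M-V/def2-TZVP//B3LYP-D3(BJ)/def2-SVP in the gas phase.

Last, where the step leads. The step delivers a -34.4 kcal/mol reaction energy between the separate, relaxed molecules of the two sides, in electronic energy at ωB97M-V/def2-TZVP//B3LYP-D3(BJ)/def2-SVP in the gas phase. The blind forecast of -45.0 kcal/mol for the reaction energy in electronic energy between the separate, relaxed molecules of the two sides at ωB97M-V/def2-TZVP//B3LYP-D3(BJ)/def2-SVP in the gas phase was 10.6 kcal/mol too low. The path itself shows a -35.3 kcal/mol reaction energy between the minima at the two ends of the path, in electronic energy at ωB97M-V/def2-TZVP//B3LYP-D3(BJ)/def2-SVP in the gas phase. The same path also carries a -33.0 kcal/mol reaction energy between the minima at the two ends of the path, in electronic energy at B3LYP-D3(BJ)/def2-SVP in the gas phase.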